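Bonds to make in `Clc1ccc([C:6]#[N+:7][S-:2])cc1.C[C:5]#[CH:3]>>C[c:5]1[s:2][n:7][c:6](-c2ccc(Cl)cc2)[cH:3]1`: C6-C3 and S2-C5. No bond breaks as drawn. C6-N7 and C3-C5 are triple bonds on the left, and both stay as bonds inside the new ring on the right. The ring of the product has five atoms: S2, N7, C6, C3 and C5. C5 carries the methyl group, C6 the chlorophenyl group, and C3 keeps its hydrogen. So the methyl-bearing end of the alkyne, C5, goes to sulfur, and the hydrogen-bearing end, C3, goes to C6. As drawn, from left to right, this step is a 1,3-dipolar cycloaddition of a nitrile sulfide to an alkyne.

Note on geometries: the saddle point and the minima on both sides were optimised at B3LYP-D3(BJ)/def2-SVP, and every other level here is a single point on those structures. Open questions for later me: how high is the barrier at that level, what is the reaction energy, and how far do both numbers differ from level to level?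

What follows is electronic energy at B3LYP-D3(BJ)/def2-SVP in the gas phase wherever nothing else is named, with each barrier counted from the separated molecules. The saddle point comes with a barrier in electronic energy above the separated molecules at B3LYP-D3(BJ)/def2-SVP in the gas phase that comes to 7.8 kcal/mol. Between the two sides the calculation finds a -79.8 kcal/mol reaction energy in electronic energy between the separate, relaxed molecules of the two sides at B3LYP-D3(BJ)/def2-SVP in the gas phase.

Now the other levels, one functional after another. What happens if I keep the geometry's functional and swap only the basis set? That single point has a barrier in electronic energy above the separated molecules at B3LYP-D3(BJ)/def2-TZVP//B3LYP-D3(BJ)/def2-SVP in the gas phase that comes to 10.0 kcal/mol. For the whole step it has a -77.0 kcal/mol reaction energy in electronic energy between the separate, relaxed molecules of the two sides at B3LYP-D3(BJ)/def2-TZVP//B3LYP-D3(BJ)/def2-SVP in the gas phase. Going from B3LYP-D3(BJ)/def2-SVP to B3LYP-D3(BJ)/def2-TZVP//B3LYP-D3(BJ)/def2-SVP, in electronic energy in the gas phase, raises the barrier, counted from the separated molecules, by 2.3 kcal/mol.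

Next I swap the functional and keep the basis set of the geometry's own level. This single point shows a barrier in electronic energy above the separated molecules at ωB97X-D/def2-SVP//B3LYP-D3(BJ)/def2-SVP in the gas phase that comes to 11.5 kcal/mol. The two sides of the step stand apart by a -86.5 kcal/mol reaction energy in electronic energy between the separate, relaxed molecules of the two sides at ωB97X-D/def2-SVP//B3LYP-D3(BJ)/def2-SVP in the gas phase. Going from B3LYP-D3(BJ)/def2-SVP to ωB97X-D/def2-SVP//B3LYP-D3(BJ)/def2-SVP, in electronic energy in the gas phase, raises the barrier, counted from the separated molecules, by 3.7 kcal/mol.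

Same functional again, now on a different basis set. Here the saddle point has a barrier in electronic energy above the separated molecules at ωB97X-D/6-311+G(d,p)//B3LYP-D3(BJ)/def2-SVP in the gas phase that comes to 13.3 kcal/mol. The step as a whole comes with a -82.0 kcal/mol reaction energy in electronic energy between the separate, relaxed molecules of the two sides at ωB97X-D/6-311+G(d,p)//B3LYP-D3(BJ)/def2-SVP in the gas phase. Going from B3LYP-D3(BJ)/def2-SVP to ωB97X-D/6-311+G(d,p)//B3LYP-D3(BJ)/def2-SVP, in electronic energy in the gas phase, raises the barrier, counted from the separated molecules, by 5.5 kcal/mol.

Two levels remain. One puts a new functional on the basis set of the first single point. It gives a barrier in electronic energy above the separated molecules at ωB97M-V/def2-TZVP//B3LYP-D3(BJ)/def2-SVP in the gas phase that comes to 11.9 kcal/mol. For the two sides it gives a -86.2 kcal/mol reaction energy in electronic energy between the separate, relaxed molecules of the two sides at ωB97M-V/def2-TZVP//B3LYP-D3(BJ)/def2-SVP in the gas phase. Going from B3LYP-D3(BJ)/def2-SVP to ωB97M-V/def2-TZVP//B3LYP-D3(BJ)/def2-SVP, in electronic energy in the gas phase, raises the barrier, counted from the separated molecules, by 4.1 kcal/mol.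

The last one changes both functional and basis set. The saddle point now carries a barrier in electronic energy above the separated molecules at M06-2X/6-31G(d)//B3LYP-D3(BJ)/def2-SVP in the gas phase that comes to 11.4 kcal/mol. The ends of the step are separated by a -82.7 kcal/mol reaction energy in electronic energy between the separate, relaxed molecules of the two sides at M06-2X/6-31G(d)//B3LYP-D3(BJ)/def2-SVP in the gas phase. Going from B3LYP-D3(BJ)/def2-SVP to M06-2X/6-31G(d)//B3LYP-D3(BJ)/def2-SVP, in electronic energy in the gas phase, raises the barrier, counted from the separated molecules, by 3.6 kcal/mol.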